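Which bonds have to be made and broken to get from one side to the other of `COC(=O)[N:7]=[N+:8]=[N-:9].O=C[CH:6]=[CH2:1]>>COC(=O)[N:7]1[N:8]=[N:9][CH2:1][C@@H:6]1C=O`?

Two bonds have to be made, N7-C6 and N9-C1, and no atom leaves its partner: N7-N8 drops to a single bond, and C6-C1 drops to a single bond. The step drawn here, read from left to right, is a 1,3-dipolar cycloaddition of an azide to an alkene. The azide is `COC(=O)[N:7]=[N+:8]=[N-:9]`, a chain of three nitrogens in which the middle atom N8 has a formal positive charge and the end atom N9 a formal negative charge. Its other end, N7, carries a methoxycarbonyl group. The alkene is `[CH2:1]=[CH:6]C=O`, propenal: C1 is its methylene end, and C6 carries one hydrogen and the aldehyde group. N7 therefore bonds to the carbon that bears the aldehyde group, and N9 bonds to the methylene end. On the right stands `COC(=O)[N:7]1[N:8]=[N:9][CH2:1][C@@H:6]1C=O`, a molecule with no formal charges, built on a five-membered ring of N7, N8, N9, C1 and C6 with a double bond between N8 and N9. In this ring C6 is a stereocentre, drawn as one configuration.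

Electronic energies in the gas phase are used throughout; by reaction energy is meant the difference between the separate, relaxed molecules of the two sides; the two levels differ in how the energy is computed, not in the structures: the geometries are those of B3LYP-D3(BJ)/def2-SVP. This step's reaction energy reads -25.5 kcal/mol at B3LYP-D3(BJ)/def2-SVP and -27.5 kcal/mol at ωB97M-V/def2-TZVP, a shift of -2.0 kcal/mol. Over 636 counted steps of this class, the shift has a median of -2.8 kcal/mol, eight of ten from -3.9 kcal/mol to -1.6 kcal/mol; among those counted, this step lies inside that span. As to a further step of the class, take 2.8 kcal/mol off its reaction energy at B3LYP-D3(BJ)/def2-SVP to estimate the one at ωB97M-V/def2-TZVP, give or take 1.2 kcal/mol, that span's farthest reach from its median; it is the shift's spread that the margin measures: how near either level comes to the true value is another matter. This step by the rule: -25.5 kcal/mol less 2.8 kcal/mol comes to -28.3 kcal/mol, against -27.5 kcal/mol at ωB97M-V/def2-TZVP, a gap of 0.8 kcal/mol, inside the margin.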